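`F[C:6]F.C[C:1](C)=[CH:3]c1ccco1`

Which of the two new bonds at C6 changes first along the path? We put the step on the board: `F[C:6]F.C[C:1](C)=[CH:3]c1ccco1>>C[C:1]1(C)[C:6](F)(F)[C@H:3]1c1ccco1`. The step drawn here, read from left to right, is an addition of a singlet carbene to an alkene (cyclopropanation). Partner A is `F[C:6]F`, which bears C6, and partner B is `C[C:1](C)=[CH:3]c1ccco1`, which bears C1 and C3.

Let us read the drawing slowly. C6 carries two fluorine atoms. C1 carries two methyl groups, and C3 carries one hydrogen and the furan ring, joined through the ring carbon next to the oxygen. Two bonds form, C6-C1 and C6-C3. No bond breaks, and C1-C3 drops to a single bond. The product has a three-membered ring. The two alkene carbons carry different groups, and that opens the question: does C6 treat both ends alike?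

We start with the geometry. How long are the forming bonds at the transition state? The optimised structure has C6-C1 at 2.01 Å and C6-C3 at 2.53 Å at the transition state. Its motion is a mode with a single imaginary frequency of 340i cm-1. C6-C1 makes up 78% of the stretching of the two forming bonds in the imaginary mode, and C6-C3 makes up 22% of the stretching of the two forming bonds in the imaginary mode.

We need a yardstick for the next question: charges are IAO charges and bond orders are Wiberg bond orders in the IAO basis, at B3LYP-D3(BJ)/def2-SVP. How far has each new bond come? The calculation finds a bond order of 0.41 for C6-C1 at the transition state and a bond order of 0.27 for C6-C3. The old double bond, C1-C3, stands at a bond order of 1.40 for C1-C3. C6-C1 has made 41% of its change in bond order, and C6-C3 has made 26% of its change in bond order. The two forming bonds have made 33% of their change in bond order on average, and this is an early transition state. Now the question we opened with: along the path C6-C1 changes before C6-C3, and along the path the bonds change in one stage.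

Which partner gives electrons as the two meet? The gap from the HOMO of partner B to the LUMO of partner A at B3LYP-D3(BJ)/def2-SVP, 3.1 eV, is smaller than the gap from the HOMO of partner A to the LUMO of partner B at B3LYP-D3(BJ)/def2-SVP, 7.5 eV. In the calculation, partner B has given up 0.18 e of charge at the transition state, and partner A has taken up 0.18 e of charge at the transition state.

Next come the energies, and we fix their terms: the level is ωB97X-D/def2-TZVP//B3LYP-D3(BJ)/def2-SVP in the gas phase, the energies are given in enthalpy and a barrier is counted from the complex of the two partners, unless something else is named. What does it cost to bend each partner into shape? The electronic distortion energy of partner A at B3LYP-D3(BJ)/def2-SVP in the gas phase, 1.1 kcal/mol, is smaller than that of partner B, 6.4 kcal/mol. What do the bent partners get back from each other? Here we find an electronic interaction energy of -9.0 kcal/mol between the two distorted partners at the transition state at B3LYP-D3(BJ)/def2-SVP in the gas phase.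

How high is the climb over the whole step? It comes out as an 8.5 kcal/mol barrier at ωB97X-D/def2-TZVP//B3LYP-D3(BJ)/def2-SVP in the gas phase, in enthalpy, above the complex of the two partners. And where does the step end? The path closes with a -42.4 kcal/mol reaction energy at ωB97X-D/def2-TZVP//B3LYP-D3(BJ)/def2-SVP in the gas phase, in enthalpy, between the minima at the two ends of the path.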